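`C/[C:9](N)=[CH:6]\[C:8](N)=[O:2]`

Four bonds are at stake, C9-O2, C9-C6, C8-C6 and C8-O2, in this reaction: `C/[C:9](N)=[CH:6]\[C:8](N)=[O:2]>>C[C:9]1(N)[O:2][C:8](N)=[CH:6]1`. The steps of one class all share one pattern of changing bonds between the same elements; in this step a carbon-oxygen bond forms, a carbon-carbon single bond becomes a double bond, a carbon-carbon double bond becomes a single bond and a carbon-oxygen double bond becomes a single bond; the members are steps that start from one molecule, taken from a public data set and computed anew. The class takes in which changing bonds share an atom and leaves out all else in a structure; in size the members go up to 9 non-hydrogen atoms.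

The reactant is an open chain of four carbons, with an enamine at one end and a primary amide at the other. C9 carries a methyl group and an amino group and is double-bonded to C6. C6 carries one hydrogen and links to C8, the amide carbon, which bears the other amino group and the carbonyl oxygen O2. Across the C9-C6 double bond as drawn, the methyl group and C8 stand on the same side, and the amino group on C9 stands opposite C8. The task is to join the carbonyl oxygen to the enamine carbon that bears the amino group. C9-O2 forms, C9-C6 drops to a single bond, C8-C6 rises to a double bond and C8-O2 drops to a single bond. At the saddle point the reacting atoms form a ring of four atoms. The product, `C[C:9]1(N)[CH:6]=[C:8](N)[O:2]1`, is a four-membered ring of one oxygen and three carbons. In it, C9 is a saturated carbon bearing the methyl group and an amino group, and C8 bears an amino group and the ring oxygen.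

Electronic energies in the gas phase, barriers from the minimum at the reactant end of the path; both levels on geometries from B3LYP-D3(BJ)/def2-SVP. This step's barrier is 42.9 kcal/mol at B3LYP-D3(BJ)/def2-SVP and 39.5 kcal/mol at ωB97M-V/def2-TZVP: it moves by -3.4 kcal/mol. In its class, 123 steps computed alike, the same change comes to -2.1 kcal/mol in the median and to between -4.3 kcal/mol and -0.6 kcal/mol in eight of ten: this step lies inside that span. A median move of -2.1 kcal/mol is less than the scatter around it: the allowance counts for more than the median; for a next step of this class computed alike, add the class's median to its barrier at B3LYP-D3(BJ)/def2-SVP and allow 2.2 kcal/mol either way for the barrier at ωB97M-V/def2-TZVP: eight of ten or more of the counted steps lay inside. This step's own barriers, 42.9 kcal/mol at B3LYP-D3(BJ)/def2-SVP and 39.5 kcal/mol at ωB97M-V/def2-TZVP, differ by 3.4 kcal/mol; the sum with the median, 40.8 kcal/mol, is 1.3 kcal/mol off, within the allowance. This step is itself among the 123 steps counted.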